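Student: In `N[C:6](=O)[N:1](N)[O:3][CH3:8]>>N[C:6](=O)[N+:1](N)([O-:3])[CH3:8]`, is it C8-N1 that has to be made and C8-O3 that has to be broken, and what should I allow for on the barrier of such a step?

Tutor: The bonds that change in this step: a carbon-nitrogen bond forms and a carbon-oxygen bond breaks; the members of its class, steps that start from one molecule, drawn from two public data sets and recomputed here, share this pattern. The sorting looks at the changing bonds and at which of them share an atom, at nothing beyond in the molecule; the members hold up to 10 non-hydrogen atoms. Start with the reactant, an open chain with no ring and seven non-hydrogen atoms. N1 is a neutral nitrogen with three single bonds: one to the carbonyl carbon C6, one to an amino group and one to O3. C6 carries its carbonyl oxygen and a second amino group. O3 is a neutral oxygen with two single bonds, one to N1 and one to C8. C8 is the carbon of a methyl group, with three hydrogens and O3 as its one non-hydrogen neighbour. The reacting atoms are C8, O3 and N1, and O3 and N1 are directly bonded. The methyl group passes from O3 to the neighbouring N1 in this one step, so reactant and product are isomers. What is new in the product is the C8-N1 bond. N1 now has four single bonds and bears a formal positive charge, while O3, bonded to N1 alone, bears a formal negative charge. On geometries from B3LYP-D3(BJ)/def2-SVP throughout: electronic energies in the gas phase, with barriers from the minimum at the reactant end of the path. At B3LYP/def2-SVP this step's barrier is 75.1 kcal/mol, at B3LYP-D3(BJ)/def2-SVP 74.6 kcal/mol: a move by -0.5 kcal/mol. For that change the class's median is -0.8 kcal/mol over 120 steps computed alike; eight of ten lie between -1.8 kcal/mol and -0.2 kcal/mol; this step lies inside that span. A median move of -0.8 kcal/mol is less than the scatter around it: the allowance counts for more than the median; for a next step of this class computed alike, add the class's median to its barrier at B3LYP/def2-SVP and allow 1.0 kcal/mol either way for the barrier at B3LYP-D3(BJ)/def2-SVP: it held in eight of ten or more of these steps. Taken as it is, this step's barrier at B3LYP/def2-SVP misses the one at B3LYP-D3(BJ)/def2-SVP by 0.5 kcal/mol; once the median is added the distance is 0.3 kcal/mol (the sum: 74.3 kcal/mol): within the allowance. The 120 steps counted include this step.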